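What the forecaster had in hand was the pair of drawn structures, the list of bonds that change, and the method by which the answer was to be judged; no energy, no distance and no bond order of the calculation was available to it. The reaction is `Clc1cccc([C:6]#[N+:7][O-:1])c1.O=C[C:8](Cl)=[CH2:2]>>O=C[C@:8]1(Cl)[O:1][N:7]=[C:6](c2cccc(Cl)c2)[CH2:2]1`. Partner A is `[O-:1][N+:7]#[C:6]c1cccc(Cl)c1`, which bears O1, C6 and N7, and partner B is `[CH2:2]=[C:8](Cl)C=O`, which bears C2 and C8. Read off the drawings, the carbon C6 stands next to the chlorophenyl ring and is joined through N7 to the formally negative O1. In the other molecule the methylene carbon C2 is doubly bonded to C8. C8 bears both a chlorine and the formyl group. C6-C2 forms and O1-C8 forms, and the product holds a ring of five atoms made of O1, N7, C6, C2 and C8.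

From these drawings alone the forecaster reasoned that both new bonds would be made in one pass but to unequal extents. It mistook C6 for the three-atom unit's more nucleophilic end, which in a nitrile oxide is the oxygen, and reasoned that C6 would reach for the unsubstituted methylene carbon. By the same mistake the oxygen end was thought to be the less nucleophilic one, and its bond to the doubly substituted carbon was expected to be the longer of the two at the saddle point. On the energy, the forecaster argued that additions of this kind to an alkene carrying a formyl group should need no great climb. It assumed that counting from the complex of the two molecules would leave much of the cost of bringing them together already paid. The forecaster judged that both forming bonds would still stand well above their final lengths and that the three-atom unit would be only partly bent, so it expected a saddle point on the reactant side of the path.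

The geometry comes first. In the optimised saddle point the reacting atoms form a ring of five atoms, with the enal in its s-cis shape, and the structure carries a single imaginary frequency of 375i cm-1. The carbon-carbon contact appears there as a C6-C2 distance of 2.13 Å at the transition state, against a C6-C2 distance of 1.51 Å at the product end of the path. The blind forecast of 2.15 Å for C6-C2 at the transition state was 0.02 Å too long, which counts as a hit. For the oxygen end the calculation finds an O1-C8 distance of 2.48 Å, to be set beside an O1-C8 distance of 1.40 Å at the product end of the path. On this second distance, the blind forecast of 2.50 Å for O1-C8 at the transition state was 0.02 Å too long, which counts as a hit.

How far has each bond come by that point? One convention is needed here: bond orders are Wiberg bond orders in the IAO basis and charges are IAO charges, at B3LYP-D3(BJ)/def2-SVP. By that yardstick C6-C2 stands at 34% of its change in bond order at the transition state, while O1-C8 stands at 15% of its change in bond order. On average the two forming bonds stand at 24% of their change in bond order. As to where the saddle point lies on the path, the blind forecast that the transition state would be early holds: the transition state is early.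

The energies remain, and they need their own convention: barriers are counted from the complex of the two partners; unless something else is named they are given in free energy (harmonic, 1 M), in the gas phase, at ωB97M-V/def2-TZVP//B3LYP-D3(BJ)/def2-SVP. A split of the electronic barrier into the cost of deforming each molecule and what they recover on contact is available, and in it the 15.4 kcal/mol of electronic energy to distort partner A, the 4.0 kcal/mol of electronic energy to distort partner B and the electronic interaction energy of -14.6 kcal/mol between them add up to the barrier of 4.8 kcal/mol in electronic energy above the separated molecules at B3LYP-D3(BJ)/def2-SVP in the gas phase. The end of the path is marked by a reaction energy in free energy (harmonic, 1 M) between the minima at the two ends of the path at ωB97M-V/def2-TZVP//B3LYP-D3(BJ)/def2-SVP in the gas phase that comes to -39.3 kcal/mol. What remains is the climb to the saddle point, and the computed result for it is a barrier of 18.7 kcal/mol in free energy (harmonic, 1 M) above the complex of the two partners at ωB97M-V/def2-TZVP//B3LYP-D3(BJ)/def2-SVP in the gas phase. The blind forecast of 16.0 kcal/mol for the barrier in free energy (harmonic, 1 M) above the complex of the two partners at ωB97M-V/def2-TZVP//B3LYP-D3(BJ)/def2-SVP in the gas phase was 2.7 kcal/mol too low.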